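Before any barrier is believed, what does the drawing itself settle? Here is the step: `CCc1cccc([C:7]#[N+:3][S-:6])c1.CO[CH:8]=[CH2:4]>>CCc1cccc([C:7]2=[N:3][S:6][C@@H:8](OC)[CH2:4]2)c1`. C7 carries a phenyl ring with an ethyl group on it and is triply bonded to N3, which bears the formal plus charge. S6, bonded to N3, bears the formal minus charge. In the partner, C8 carries a methoxy group and one hydrogen, and C4 is the methylene end of the double bond.

The step drawn here, read from left to right, is a 1,3-dipolar cycloaddition of a nitrile sulfide to an alkene.

Two bonds form, C7-C4 and S6-C8, and a five-membered ring closes through C7, N3, S6, C8 and C4. C4-C8 drops to a single bond, and C7-N3 is drawn double in the product. The methoxy group stays on C8 in the ring.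

None of this gives an energy, and three things remain open. How high is the barrier? How much energy separates the two sides? And how far does each number depend on the level used to obtain it? The saddle point and the minima on both sides were optimised at B3LYP-D3(BJ)/def2-SVP, and the other levels here are single points on those geometries.

What follows is electronic energy at B3LYP-D3(BJ)/def2-SVP in the gas phase wherever nothing else is named, with each barrier counted from the separated molecules. For the step as drawn, the calculation finds a 4.1 kcal/mol barrier in electronic energy above the separated molecules at B3LYP-D3(BJ)/def2-SVP in the gas phase. What do other levels report for this same saddle point? The first single point yields a 3.8 kcal/mol barrier in electronic energy above the separated molecules at PBE0-D3(BJ)/def2-SVP//B3LYP-D3(BJ)/def2-SVP in the gas phase. The second single point yields a 10.9 kcal/mol barrier in electronic energy above the separated molecules at M06-2X/def2-TZVP//B3LYP-D3(BJ)/def2-SVP in the gas phase.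

Now the two ends of the step, asked about separately. The starting figure is a -42.2 kcal/mol reaction energy in electronic energy between the separate, relaxed molecules of the two sides at B3LYP-D3(BJ)/def2-SVP in the gas phase. The first single point returns a -51.1 kcal/mol reaction energy in electronic energy between the separate, relaxed molecules of the two sides at PBE0-D3(BJ)/def2-SVP//B3LYP-D3(BJ)/def2-SVP in the gas phase. The second returns a -43.7 kcal/mol reaction energy in electronic energy between the separate, relaxed molecules of the two sides at M06-2X/def2-TZVP//B3LYP-D3(BJ)/def2-SVP in the gas phase.

One question is left for a careful reader: measured against the level of the geometry, what does each single point do to the barrier? Take them in the same order. Going from B3LYP-D3(BJ)/def2-SVP to PBE0-D3(BJ)/def2-SVP//B3LYP-D3(BJ)/def2-SVP, in electronic energy in the gas phase, moves the barrier, counted from the separated molecules, by 0.3 kcal/mol, which counts as about the same. And the other one? Going from B3LYP-D3(BJ)/def2-SVP to M06-2X/def2-TZVP//B3LYP-D3(BJ)/def2-SVP, in electronic energy in the gas phase, raises the barrier, counted from the separated molecules, by 6.8 kcal/mol.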